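Which bonds have to be made and broken in `O=c1o[cH:6][cH:5][cH:4][c:7]1Cl.c1csc([C:9]#[CH:1])c1>>O=C1O[C@H:6]2[CH:5]=[CH:4][C@:7]1(Cl)[CH:1]=[C:9]2c1cccs1`, and what does its barrier come to?

The step drawn here, read from left to right, is a Diels-Alder reaction of a 2-pyrone with an alkyne.

Two bonds have to be made: C7-C1 and C6-C9. None breaks; every other change is a change of bond order among the reacting carbons.

Take the partners in turn. The pyrone `O=c1o[cH:6][cH:5][cH:4][c:7]1Cl` is a six-membered ring of five carbons and one oxygen. From the carbonyl carbon the ring runs to the ring oxygen, then to C6, C5, C4 and C7, and C7 is bonded to the carbonyl carbon again. C6, C5 and C4 each bear one hydrogen, and C7 bears the chlorine. With its double bonds drawn in, the ring has C5-C6 and C7-C4 as double bonds, joined by the single bond C4-C5. These four carbons are the diene, with C6 and C7 as its ends. C6 stands next to the ring oxygen, and C7 stands next to the carbonyl carbon.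

The alkyne `[CH:1]#[C:9]c1cccs1` has the triple bond C1-C9. C1 is the terminal carbon and bears one hydrogen. C9 bears the thiophene ring, through the ring carbon next to sulfur.

C7-C1 forms between the chlorine-bearing carbon and the hydrogen-bearing alkyne carbon. C6-C9 forms between the carbon next to the ring oxygen and the thiophene-bearing alkyne carbon. C7-C4 drops to a single bond, and so does C5-C6. C4-C5 rises to a double bond, and C1-C9 drops to a double bond.

The product `O=C1O[C@H:6]2[CH:5]=[CH:4][C@:7]1(Cl)[CH:1]=[C:9]2c1cccs1` has a new six-carbon ring, C7, C1, C9, C6, C5 and C4, bridged between C6 and C7 by the ring oxygen and the carbonyl carbon. C7 now bears the chlorine, the carbonyl carbon, C4 and C1, while C6 bears its hydrogen, the ring oxygen, C5 and C9.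

Both barriers count from the separated molecules, at B3LYP-D3(BJ)/def2-SVP in the gas phase, with geometries and harmonic frequencies of that level; in this class two molecules meet at the saddle point.

The energy that vibrations keep at absolute zero, the zero-point energy, differs between starting point and saddle point: that difference is added.

This reaction's barrier: 18.2 kcal/mol in electronic energy, 18.7 kcal/mol with zero-point energy; the correction is +0.5 kcal/mol.

157 reactions counted for the class: a median correction of +0.7 kcal/mol, four in five between +0.5 kcal/mol and +1.0 kcal/mol.

For a further reaction of the class: its electronic barrier plus 0.7 kcal/mol, margin 0.3 kcal/mol: enough in at least four of five counted reactions.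

Here: 18.2 kcal/mol plus 0.7 kcal/mol makes 18.9 kcal/mol, against 18.7 kcal/mol computed: 0.2 kcal/mol apart, inside the margin.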